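Problem as set: take `N[CH:8]=[O:6].C[C:1](=O)[C:7](N)=O>>C[C:1](=O)[O:6][CH:8](N)[C:7](N)=O`, in which formamide and the keto amide give one product molecule. How high is the barrier, and what is the reaction energy? The convention for the answer comes next. The RGD1 data set gives the saddle point and the energies: electronic energies at B3LYP-D3/TZVP in the gas phase, each side as the set optimised it, each molecule on its own. Ours, on the set's geometries, are the bond orders (Wiberg, IAO basis) and the IAO charges, at B3LYP-D3(BJ)/def2-SVP. The set assigned the saddle point to this reaction with a trained classifier, and it reports no path followed from it at a DFT level.

Solution notes. Reading the drawn structures: in the keto amide, C1 is the acetyl carbon and C7 the carbamoyl carbon next to it. In formamide, C8 and O6 make up the carbonyl group. In the product O6 sits between C1 and C8, and C8 carries C7. So C1-C7 breaks, C1-O6 forms, C8-C7 forms, and C8-O6 drops to a single bond. The four reacting atoms close a ring of four atoms at the transition state.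

What would one expect with no computer at hand? The forecaster reasoned that a four-centre exchange of this kind is electronically unfavourable. It reasoned that the amino group of formamide should make C8 a poor electrophile, and that C7 should be a poor migrating group. Against that, the forecaster thought the bond between two neighbouring carbonyl carbons to be somewhat weakened, and it judged C1 a good electrophile for O6. The barrier was expected to be high all the same. For the geometry, the forecaster pictured C1-O6 as largely made but longer than an ester single bond, and it expected C1-C7 to be strongly stretched.

Now the geometry at the saddle point, which shows lengths of 2.21 Å for C8-C7 and 1.58 Å for C1-O6 and 2.10 Å for C1-C7 at the transition state. For the new carbon-oxygen contact: the forecast of 1.55 Å for C1-O6 is 0.03 Å shorter than the calculated value and counts as a hit. The forecast of 2.10 Å for C1-C7 is exactly the calculated value and counts as a hit. How far has each bond changed? C1-O6 stands at 57% of its change in bond order, and C1-C7 stands at 63% of its change in bond order. The third bond: C8-C7 stands at 29% of its change in bond order.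

How high, then? The calculation finds a 53.8 kcal/mol barrier above the separate reactants. On the height of the climb, the blind forecast of 70.0 kcal/mol for the barrier lies 16.2 kcal/mol over the calculated value. Product against reactants comes out as a reaction energy that comes to -8.1 kcal/mol. The way back has a 61.9 kcal/mol reverse barrier above the product.

Answer: a barrier of 53.8 kcal/mol above the separate reactants at B3LYP-D3/TZVP; a reaction energy of -8.1 kcal/mol at B3LYP-D3/TZVP.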